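Two bonds have to be made in `CC[N+:1](=[CH2:7])[O-:5].Fc1cccc([C:3]#[CH:4])c1>>CC[N:1]1[CH2:7][CH:4]=[C:3](c2cccc(F)c2)[O:5]1`: C7-C4 and O5-C3. C7-N1 drops to a single bond as well. Take nothing on trust; read the drawing atom by atom. On the left, N1 carries the ethyl group and a formal positive charge, with a double bond to the methylene carbon C7 and a single bond to O5, which carries a formal negative charge. In the other molecule, C3 and C4 are joined by a triple bond; C3 bears the fluorinated benzene ring and C4 bears a hydrogen. Which alkyne carbon goes to which atom? As drawn, C4, the carbon with the hydrogen, ends up bonded to C7, and C3, the carbon with the aryl group, ends up bonded to O5. On the right, N1, C7, C4, C3 and O5 stand in a ring of five atoms, C4-C3 is drawn as a double bond, and the formal charges on N1 and O5 are gone. The ethyl group stays on N1, and the aryl group stays on C3. Neither of them has an atom in the new ring.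

The step drawn here, read from left to right, is a 1,3-dipolar cycloaddition of a nitrone to an alkyne.

Energies need their terms stated before they can be tested: unless something else is named, barriers are counted from the complex of the two partners and given in electronic energy, in the gas phase, at B3LYP-D3(BJ)/def2-SVP. Bonds need the same care: the bond orders are of Wiberg's kind, in the IAO basis.

How high is the pass on the way to the new ring? The calculation gives a barrier of 14.1 kcal/mol at B3LYP-D3(BJ)/def2-SVP in the gas phase, in electronic energy, above the complex of the two partners, and beside it stands a barrier of 17.5 kcal/mol at ωB97M-V/def2-TZVP//B3LYP-D3(BJ)/def2-SVP in the gas phase, in electronic energy, above the complex of the two partners. Where does the transition state lie? The transition state lies at 36% of the stretch of the path in which the bonds change. Take C7-C4 and O5-C3 at that place, one bond beside the other: once 36% of the stretch of the path in which the bonds change lies behind, the electronic energy at B3LYP-D3(BJ)/def2-SVP in the gas phase has come to 14.1 kcal/mol above the complex of the two partners; C7-C4 measures 2.10 Å (bond order 0.39), O5-C3 measures 2.26 Å (0.24). Is that transition state early or late by bond order? At the transition state the two forming bonds stand, on average, at 31% of their change in bond order; under 40% counts as early and over 60% as late, so it is early; the per cent of the stretch measures something else, the place on the way.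

Do C7-C4 and O5-C3 change together, or one after the other? Along the path C7-C4 changes before O5-C3. Where on the path does each of them reach its halfway mark? C7-C4 is half changed at 43% of the stretch of the path in which the bonds change, and O5-C3 is half changed at 63% of that stretch. The path has a single stage.

Now test C7-C4 and O5-C3 again: once 98% of the stretch of the path in which the bonds change lies behind, the electronic energy at B3LYP-D3(BJ)/def2-SVP in the gas phase has come to 29.8 kcal/mol below the complex of the two partners; C7-C4 measures 1.53 Å (bond order 0.99), O5-C3 measures 1.47 Å (0.95). From the point at 98% of that stretch the energy has 13.7 kcal/mol yet to fall to the minimum at the product end of the path. For the whole step the calculation finds a -43.5 kcal/mol reaction energy at B3LYP-D3(BJ)/def2-SVP in the gas phase, in electronic energy, between the minima at the two ends of the path.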